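The first thought on seeing `c1cc(ccc1)S(c1cc2c(ncc(C(=O)N)c2N([C:1](=[O:8])[O:2][C:9](C)([CH3:7])C)[C@H]2CCCc3c2c(co3)C)cc1)(=O)=O>>Cc1coc2CCC[C@H](N([C:1](=[O:2])[OH:8])c3c(C(N)=O)cnc4ccc(cc43)S(c3ccccc3)(=O)=O)c21.C[C:9](C)=[CH2:7]` would be that the tertiary carbon C9 could carry a large positive charge. The reaction is a loss of isobutene from a tert-butyl carbamate. As drawn, O8 is the carbonyl oxygen on C1, O2 joins C1 to C9, and C7 is one of the three methyl carbons on C9 and bears H7. On the product side O8-H7 forms, O2-C9 and C7-H7 break, C1-O8 becomes single, and C1-O2 and C9-C7 each rise to a double bond.

The forecaster reasoned that the transition state should be strongly polarized and asynchronous. It pictured O2-C9 stretching far ahead of proton transfer. The forecaster imagined something close to a tert-butyl cation paired with a carbamate anion and joined by a partly transferred proton. O2-C9 should therefore be very long, beyond what a primary or secondary ester would show. C7-H7 should be only moderately stretched, since the hydrogen would be shared. The nitrogen lone pair should make O8 a better proton acceptor. The forecaster judged that the quinoline ring on that nitrogen would compete for the lone pair. These effects were expected to roughly offset one another or modestly favour the reaction. In the forecaster's view, charge separation in the gas phase would cost energy. The tertiary centre should make the step cheaper than for simple alkyl esters.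

The geometries and energies are those of OrbMol v2, a neural network potential. The potential was built to copy ωB97M-V with def2-TZVPD. Electronic energies were corrected by a small network trained on like steps at the potential's target DFT level. The scale is gas-phase electronic energy, from the reactant-side minimum. For this step the calculation returns a 36.3 kcal/mol barrier. The blind guess of 37.0 kcal/mol for the barrier was 0.7 kcal/mol too high. The overall step comes with an energy change of 10.4 kcal/mol from one end of the path to the other, the products lying together as one complex. A single starting conformer underlies the barrier.

Now the geometry, beginning with the forming bond, which has O8-H7 measuring 1.43 Å in the transition structure and an O8-H7 distance of 0.98 Å at the product end of the path. GFN2-xTB gave the bond orders, of Wiberg's kind. Around the carbonyl carbon C1 the computed structure shows a C1-O8 bond order of 1.32 at the saddle and a C1-O2 bond order of 1.47. The pair C9 and C7 has a C9-C7 bond order of 1.38. The three bonds that form or break carry an O8-H7 bond order of 0.26, an O2-C9 bond order of 0.14 and a C7-H7 bond order of 0.55.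

For the breaking bond to oxygen the calculation records an O2-C9 distance of 1.47 Å in the path's first minimum and an O2-C9 distance of 2.28 Å in the transition structure. The forecast of 2.45 Å for O2-C9 lay 0.17 Å too long. The methyl carbon and its hydrogen have C7-H7 at 1.09 Å at the reactant end and a C7-H7 distance of 1.24 Å at the saddle point. The guess of 1.27 Å for C7-H7 came out 0.03 Å too long. Zero-point energy is missing from the electronic energies, and a hydrogen moves in this step.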